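Take the groups around the reacting atoms. On the left of `CC(C)(C)C=[C:1]=[O:5].O=[C:7]=[CH:2]F>>CC(C)(C)/C=[C:1]1\[O:5][C:7](=O)[C@@H:2]1F` stand two ketenes. In the one, C1 is doubly bonded to O5 on one side and to a carbon on the other, and that carbon carries a hydrogen and a tert-butyl group. In the other, C7 is the carbon of the same kind: it is doubly bonded to its oxygen and to C2, and C2 carries a hydrogen and a fluorine. So the fluorine stands directly on a reacting atom, and the tert-butyl group stands on the carbon next to C1.

What joins to what? Read it off the right-hand side. C2 is bonded to C1 there, and C7 is bonded to O5. Two bonds form, then: C2-C1 and C7-O5. The ring of the product holds four atoms; going round, you meet C1, O5, C7 and C2.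

What becomes of the double bonds? C1-O5 drops to a single bond, and O5 now stands between C1 and C7. C2-C7 drops to a single bond too. So the tert-butyl ketene gives its carbon-oxygen double bond to the new ring, and the fluoro ketene gives its carbon-carbon double bond.

And what stays? C1 keeps its double bond to the carbon with the tert-butyl group, and that double bond stands outside the ring. C7 keeps its double bond to its own oxygen, and with O5 beside it, C7 is now the carbonyl carbon of a ring ester. C2 ends with four different groups on it: hydrogen, fluorine, C1 and C7. Does anything leave? Nothing does: every atom of both ketenes is in the product.

How high is the saddle point on the way from the pair of ketenes to that product?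

Each number in a solvent rests on single points at the gas-phase geometries, in electronic energy at B3LYP-D3(BJ)/def2-SVP, and is set against the gas phase; the barrier is counted from the complex of the two partners; up to 0.5 kcal/mol counts as about the same. The calculation finds a barrier of 19.1 kcal/mol in the gas phase. With the conductor-like model, acetonitrile lowers the barrier by 2.6 kcal/mol; toluene lowers it by 1.4 kcal/mol. With SMD, acetonitrile lowers the barrier by 2.9 kcal/mol; toluene lowers it by 1.5 kcal/mol. Which of the two continuum models is used, the conductor-like one or SMD, moves the barrier by no more than 0.5 kcal/mol for either solvent. Charges are IAO charges. As drawn, the labelled atoms are C1 and O5 of the tert-butyl ketene and C2 and C7 of the fluoro ketene; C2-C1 and C7-O5 form at them, while C2-C7 and C1-O5 each drop to a single bond. At the transition state the labelled atoms bear 0.17 e more charge, signs aside, than at the reactant end of the path. In every 100 steps computed alike whose labelled atoms bear over 0.10 e more charge, signs aside, at the transition state, acetonitrile in the conductor-like model lowers the barrier in 64, raises it in 16 and leaves it about the same in 20: this step belongs to the 64 with the lower barrier; in SMD acetonitrile lowers this step's barrier.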